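Take the drawing first, and look at which groups sit on the reacting atoms: `CO[C:7](C)=[C:9]=O.FC(F)[CH:2]=[O:1]>>CO[C@@:7]1(C)[C:9](=O)[O:1][C@@H:2]1C(F)F`. As drawn, from left to right, this step is a [2+2] cycloaddition of a ketene with a carbonyl compound to a beta-lactone. What is the molecule on the left? It is `CO[C:7](C)=[C:9]=O`, a ketene: C7 carries a methoxy group and a methyl group, and C9 is double-bonded both to C7 and to its own oxygen. And its partner? You have `FC(F)[CH:2]=[O:1]`, difluoroacetaldehyde: C2 carries one hydrogen and a difluoromethyl group, and O1 is the carbonyl oxygen. On the right stands `CO[C@@:7]1(C)[C:9](=O)[O:1][C@@H:2]1C(F)F`, with a four-membered ring made of C7, C9, O1 and C2. Which bonds are new on this side? C7-C2 forms between the ketene carbon with the two groups and the aldehyde carbon, and C9-O1 is the new bond that closes the ring. Which bonds are gone? Neither partner loses an atom outright: C7-C9 drops to a single bond, and C2-O1 drops to a single bond. What do you see at the ring atoms of the product? C9 is the carbonyl carbon of the lactone, and C7 and C2 are each drawn with a defined configuration. Reaction energies are differences between the separate, relaxed molecules of the two sides; the comparison is of electronic energies in the gas phase; the geometries come from B3LYP-D3(BJ)/def2-SVP and stay the same at both levels. From B3LYP/def2-SVP to B3LYP-D3(BJ)/def2-SVP this step's reaction energy goes from -40.8 kcal/mol to -46.7 kcal/mol; the shift is -5.9 kcal/mol. In this class, with 383 steps counted, the median shift is -5.6 kcal/mol and eight of ten fall between -7.2 kcal/mol and -4.3 kcal/mol; this step is among those counted and lies inside that span. For a further step in this class, take 5.6 kcal/mol off the value at B3LYP/def2-SVP, and the result estimates its reaction energy at B3LYP-D3(BJ)/def2-SVP, usually to within 1.6 kcal/mol (how far the span above reaches from its median); that margin is on the change of level alone. Worked on this step, -40.8 kcal/mol less 5.6 kcal/mol makes -46.4 kcal/mol; the calculation at B3LYP-D3(BJ)/def2-SVP has -46.7 kcal/mol; the difference, 0.3 kcal/mol, is inside the margin.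

How often such an estimate holds was counted on some computed cases of the class; for further cases it may hold less often.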